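In `N#C[C:6]#[N+:4][O-:9]` the carbon C6 carries a cyano group and is bonded to the positively charged N4, which in turn bears the negatively charged O9. In `O=C1CCC[CH:2]=[C:1]1Cl` the ring double bond C1-C2 lies next to a ketone: C1 holds the chlorine atom and is attached to the carbonyl carbon, while C2 holds a hydrogen atom and is attached to a methylene group. The product `N#C[C:6]1=[N:4][O:9][C@H:2]2CCCC(=O)[C@@:1]12Cl` shows what has to happen. C6-C1 forms and O9-C2 forms, so a new ring is fused onto the carbocycle. C6-N4 drops to a double bond and C1-C2 drops to a single bond. At the transition state the reacting atoms form a ring of five atoms. How high does this saddle point lie, and how does the answer depend on the kind of energy in which it is quoted?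

A convention comes before any energy: the level is ωB97M-V/def2-TZVP//B3LYP-D3(BJ)/def2-SVP in the gas phase and the energies are given in electronic energy, unless something else is named; a barrier is counted from the separated molecules. In this convention the computed result for the cycloaddition is a barrier of 14.1 kcal/mol in electronic energy above the separated molecules at ωB97M-V/def2-TZVP//B3LYP-D3(BJ)/def2-SVP in the gas phase. What does the vibrational ground state add? According to the frequencies, going from electronic energy to electronic energy with zero-point energy at B3LYP-D3(BJ)/def2-SVP in the gas phase moves the barrier, counted from the separated molecules, by 0.1 kcal/mol, which counts as about the same. The thermal terms come next, and going from electronic energy to enthalpy at B3LYP-D3(BJ)/def2-SVP in the gas phase moves the barrier, counted from the separated molecules, by 0.5 kcal/mol, which counts as about the same. The enthalpy figure for the same saddle point is a barrier of 13.6 kcal/mol in enthalpy above the separated molecules at ωB97M-V/def2-TZVP//B3LYP-D3(BJ)/def2-SVP in the gas phase.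

What happens on going to the free energy, where two molecules become one species? In the harmonic treatment, going from electronic energy to free energy (harmonic, 1 atm) at B3LYP-D3(BJ)/def2-SVP in the gas phase raises the barrier, counted from the separated molecules, by 11.4 kcal/mol. The step then has a barrier of 25.5 kcal/mol in free energy (harmonic, 1 atm) above the separated molecules at ωB97M-V/def2-TZVP//B3LYP-D3(BJ)/def2-SVP in the gas phase.

A free energy also needs a reference concentration. The standard state customary for dissolved species is a concentration of one mole per litre, whereas for a gas it is a pressure of one atmosphere. With that change of reference, going from electronic energy to free energy (harmonic, 1 M) at B3LYP-D3(BJ)/def2-SVP in the gas phase raises the barrier, counted from the separated molecules, by 9.5 kcal/mol, and the calculation yields a barrier of 23.6 kcal/mol in free energy (harmonic, 1 M) above the separated molecules at ωB97M-V/def2-TZVP//B3LYP-D3(BJ)/def2-SVP in the gas phase.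

There remains the handling of the low vibrational modes, which the harmonic formula treats like all others. With the correction after Grimme at the molar reference the saddle point shows a barrier of 24.1 kcal/mol in free energy (low modes after Grimme, 1 M) above the separated molecules at ωB97M-V/def2-TZVP//B3LYP-D3(BJ)/def2-SVP in the gas phase. With the same correction at the pressure reference the computed value is a barrier of 26.0 kcal/mol in free energy (low modes after Grimme, 1 atm) above the separated molecules at ωB97M-V/def2-TZVP//B3LYP-D3(BJ)/def2-SVP in the gas phase.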